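I start with the frontier orbitals of the two molecules. Partner A is `[CH2:6]=[N+:9]([O-:2])CC(=O)OC`, which bears O2, C6 and N9, and partner B is `CS(=O)(=O)[C:3]#[N:4]`, which bears C3 and N4. On partner A I have the HOMO of partner A at -6.4 eV at B3LYP-D3(BJ)/def2-SVP and the LUMO of partner A at -1.0 eV at B3LYP-D3(BJ)/def2-SVP. On partner B I have the HOMO of partner B at -9.2 eV at B3LYP-D3(BJ)/def2-SVP and the LUMO of partner B at -1.3 eV at B3LYP-D3(BJ)/def2-SVP. Which pair of orbitals do I look at? The gap from the HOMO of partner A to the LUMO of partner B at B3LYP-D3(BJ)/def2-SVP, 5.1 eV, is smaller than the gap from the HOMO of partner B to the LUMO of partner A at B3LYP-D3(BJ)/def2-SVP, 8.3 eV.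

Now the drawing, with labels on the reacting atoms: `COC(=O)C[N+:9](=[CH2:6])[O-:2].CS(=O)(=O)[C:3]#[N:4]>>COC(=O)C[N:9]1[CH2:6][N:4]=[C:3](S(C)(=O)=O)[O:2]1`. As drawn, from left to right, this step is a 1,3-dipolar cycloaddition of a nitrone to a cyano group.

I read the structures. N9 carries O2 and is double-bonded to C6. The ester group sits on the methylene next to N9. C3 carries the sulfonyl group with its methyl and is triple-bonded to N4. Two bonds form: C6-N4 and O2-C3. The atoms N9, C6, N4, C3 and O2 close a five-membered ring. C6-N9 drops to a single bond. The triple bond N4-C3 becomes a double bond. No bond breaks as drawn.

So I have questions. How far apart are the reacting atoms at the transition state? Does one new bond run ahead of the other? Which way does charge move?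

I take the geometry now. The optimised structure has lengths of 2.05 Å for C6-N4 and 1.89 Å for O2-C3 at the transition state. It is a saddle point with a single imaginary frequency of 383i cm-1. The product has C6-N4 measuring 1.46 Å at the product end of the path and O2-C3 measuring 1.36 Å.

Next, how far has each bond come? By bond order is meant the Wiberg bond order in the IAO basis, by charge the IAO charge, at B3LYP-D3(BJ)/def2-SVP. At the saddle point I get a C6-N4 bond order of 0.39 at the transition state and an O2-C3 bond order of 0.43. C6-N4 has made 38% of its change in bond order, and O2-C3 has made 39% of its change in bond order. O2-C3 and C6-N4 are about equally far along at the transition state. The bonds already present in the partners stand at a C6-N9 bond order of 1.40 at the transition state, an N4-C3 bond order of 2.43 and an N9-O2 bond order of 1.13.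

What does the rest of the path do? Along the path C6-N4 and O2-C3 change together, and the path runs in one stage. Where on the path does the saddle point lie? The transition state is early.

Now the charge. I check one atom on each partner. On partner A, I have O2 with a charge of -0.53 e at the reactant end of the path and O2 with a charge of -0.42 e at the transition state. On partner B, I have N4 with a charge of -0.19 e at the reactant end of the path and N4 with a charge of -0.27 e at the transition state.

Energies come last. Energies are given in electronic energy at ωB97M-V/def2-TZVP//B3LYP-D3(BJ)/def2-SVP in the gas phase and a barrier is counted from the separated molecules, unless something else is named. What does it cost to bend each partner into shape? The electronic distortion energy of partner A at B3LYP-D3(BJ)/def2-SVP in the gas phase, 19.9 kcal/mol, is larger than that of partner B, 7.7 kcal/mol. What comes back once the two meet? The calculation gives an electronic interaction energy of -33.1 kcal/mol between the two distorted partners at the transition state at B3LYP-D3(BJ)/def2-SVP in the gas phase.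

How high is the climb, then? It comes out as a 2.3 kcal/mol barrier in electronic energy above the separated molecules at ωB97M-V/def2-TZVP//B3LYP-D3(BJ)/def2-SVP in the gas phase.

And where does the step end? It ends with a -36.7 kcal/mol reaction energy in electronic energy between the separate, relaxed molecules of the two sides at ωB97M-V/def2-TZVP//B3LYP-D3(BJ)/def2-SVP in the gas phase.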